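The bonds that have to be made and broken sit in this step: `O=C(C(F)(F)F)[C:11](=[CH2:1])/[CH:4]=[CH:2]\[CH:3]=[CH:10]/[CH3:7]>>O=C(C(F)(F)F)/[C:11]([CH3:1])=[CH:4]/[CH:2]=[CH:3]\[CH:10]=[CH2:7]`. H7-C1 forms. H7-C7 breaks. The step drawn here, read from left to right, is a [1,7]-sigmatropic hydrogen shift.

Reading along the labels, seven carbons run in a line: C1, C11, C4, C2, C3, C10, C7. On the left, C7 is the methyl end of the chain and carries H7, while C1 is a methylene end, double-bonded to C11. C11 also holds the trifluoroacetyl group, and that group stays on C11 on both sides of the arrow. So H7 has to travel from one end of the chain to the other. C1 goes from two hydrogens to three, and C7 from three to two. C4, C2, C3 and C10 each hold one hydrogen on both sides, and C11 holds none.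

The drawing also moves every double bond along by one place. C7-C10 rises to a double bond, C10-C3 drops to a single bond, C3-C2 rises to a double bond, C2-C4 drops to a single bond, C4-C11 rises to a double bond and C11-C1 drops to a single bond. On the right, C1 is the methyl group on C11 and C7 is a methylene end.

What the drawing leaves open is the energy of this move and the position of its transition state. What follows is electronic energy at B3LYP-D3(BJ)/def2-SVP in the gas phase wherever nothing else is named, with each barrier counted from the minimum at the reactant end of the path. By bond order is meant the Wiberg bond order in the IAO basis, by charge the IAO charge.

Look at H7 in the calculation, between C7 and C1: at 23% of the stretch of the path in which the bonds change the electronic energy at B3LYP-D3(BJ)/def2-SVP in the gas phase is 5.9 kcal/mol above the minimum at the reactant end of the path, with H7-C1 at 1.77 Å (bond order 0.10), H7-C7 at 1.12 Å (0.83). The path has a single stage.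

How high is the barrier? The calculation gives a barrier in electronic energy above the minimum at the reactant end of the path at B3LYP-D3(BJ)/def2-SVP in the gas phase that comes to 13.4 kcal/mol. Right beside it stands a barrier in electronic energy above the minimum at the reactant end of the path at ωB97M-V/def2-TZVP//B3LYP-D3(BJ)/def2-SVP in the gas phase that comes to 22.4 kcal/mol.

Where does the transition state lie? The transition state comes at 52% of the stretch of the path in which the bonds change. How far have the bond changes come there? Judged by how far the bond changes have come at the transition state, 50% on average (under 40% early, over 60% late), the transition state is central; the per cent of the stretch says where it lies on the way, which is another measure.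

Look again at H7, C7 and C1: at 52% of the stretch of the path in which the bonds change the electronic energy at B3LYP-D3(BJ)/def2-SVP in the gas phase is 13.4 kcal/mol above the minimum at the reactant end of the path, with H7-C1 at 1.36 Å (bond order 0.45), H7-C7 at 1.35 Å (0.46).

The point at 52% of that stretch is not the path's end: its energy stands 14.8 kcal/mol above the minimum at the product end of the path. The step as drawn has a reaction energy of -1.4 kcal/mol in electronic energy between the minima at the two ends of the path at B3LYP-D3(BJ)/def2-SVP in the gas phase.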